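What happens, bond by bond, in the step `F[C:1]1=[CH:4][CH2:11][CH2:9][CH:10]=[CH:5]1.[CH:7]#[CH:12]>>F[c:1]1[cH:4][cH:11][cH:9][cH:10][cH:5]1.[CH2:7]=[CH2:12]`, and how high is its barrier?

Two bonds have to form, H11-C7 and H9-C12, and two have to break, H11-C11 and C9-H9. As drawn, from left to right, this step is a transfer of two hydrogens from a cyclohexadiene to an alkyne, drawn as one step. Partner A is `F[C:1]1=[CH:4][CH2:11][CH2:9][CH:10]=[CH:5]1`, which bears C1, C11, C4, C5, C9, C10, H11 and H9, and partner B is `[CH:7]#[CH:12]`, which bears C7 and C12. Partner A is a six-membered ring with a fluorine on C1. The two hydrogens that leave, H11 and H9, stand on C11 and C9, which are bonded to each other. Partner B offers C7 and C12, joined by a triple bond, and each of these carbons takes up one hydrogen, the former H11 on C7 and the former H9 on C12. The drawing shows C7-C12 as a double bond in the product, and the ring of partner A ends as the ring of `Fc1ccccc1`.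

Three questions stand open. Do the four bonds move at one pace or in separate stages? Where between reactant and product does the saddle point lie? Which partner gives up charge?

The optimised saddle point has H11-C7 at 1.51 Å and H9-C12 at 1.51 Å and H11-C11 at 1.25 Å and C9-H9 at 1.26 Å at the transition state. The two breaking bonds start as H11-C11 at 1.10 Å at the reactant end of the path and C9-H9 at 1.11 Å. The two forming bonds end as H11-C7 at 1.09 Å at the product end of the path and H9-C12 at 1.09 Å. Bond orders are Wiberg bond orders in the IAO basis and charges are IAO charges, at B3LYP-D3(BJ)/def2-SVP. The bond order of H11-C7 at the transition state, 0.32, and that of H9-C12, 0.31, are about the same, and the bond order of H11-C11 at the transition state, 0.61, and that of C9-H9, 0.61, are about the same. The four forming and breaking bonds have made 34% of their change in bond order on average at the transition state, and H11-C7, H9-C12, H11-C11 and C9-H9 are about equally far along at the transition state. Along the path H9-C12 and H11-C7 change together, and along the path H11-C11 and C9-H9 change together. The step carries a synchronicity of 0.98 at the transition state. The path runs in one stage, and the saddle point is early. On the question of charge, partner A has given up 0.11 e of charge at the transition state, and partner B has taken up 0.11 e of charge at the transition state.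

The energy comes next. Unless something else is named, an energy here is an electronic energy with zero-point energy at ωB97M-V/def2-TZVP on geometries from B3LYP-D3(BJ)/def2-SVP in the gas phase and a barrier is counted from the complex of the two partners. The calculation gives a 32.9 kcal/mol barrier in electronic energy with zero-point energy above the complex of the two partners at ωB97M-V/def2-TZVP//B3LYP-D3(BJ)/def2-SVP in the gas phase. What does it cost to bend each partner into shape? The 23.6 kcal/mol of electronic energy to distort partner A, the 13.8 kcal/mol of electronic energy to distort partner B and the electronic interaction energy of -14.7 kcal/mol between them add up to the barrier of 22.7 kcal/mol in electronic energy above the separated molecules at B3LYP-D3(BJ)/def2-SVP in the gas phase. The step ends with a reaction energy that comes to -49.1 kcal/mol in electronic energy with zero-point energy between the minima at the two ends of the path at ωB97M-V/def2-TZVP//B3LYP-D3(BJ)/def2-SVP in the gas phase.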